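`COC/[C:2](=[CH:10]/[CH-:1][N+:4](C)=[CH2:9])[CH3:6]`

Two groups stand on C2 in the reaction as drawn, `COC/[C:2](=[CH:10]/[CH-:1][N+:4](C)=[CH2:9])[CH3:6]>>COC[C:2](/[CH:10]=[CH:1]\[N:4](C)[CH3:9])=[CH2:6]`: the methyl carbon C6, which holds H6, and a methoxymethyl group; the third link from C2 is the double bond to C10. As drawn, from left to right, this step is a [1,6] shift of hydrogen from a methyl group, cis to the dipole on the far carbon of the vinyl group, to the methylene end of a vinyl azomethine ylide, giving an N-methyl-1-aminodiene. The chain that links C6 to C9 runs through C2, C10, C1 and N4, six atoms counting both ends. The reactant is one neutral molecule that carries two formal charges. The formal plus stands on N4, which is double-bonded to the methylene carbon C9, and the formal minus stands on the adjacent C1. N4 also carries a methyl group. The product is an isomer of the reactant, again one molecule, with no formal charge on any atom. On the product side the H6-C9 bond is new, and C9 has become a methyl group on N4. The H6-C6 bond is gone, and C6 is now a terminal methylene carbon. C6-C2 rises to a double bond. C10-C1 also rises to a double bond, with C2 and N4 cis across it as drawn. C2-C10 drops to a single bond, and N4-C9 drops to a single bond. The diene of the product runs from C6 through C2 and C10 to C1, and N4 stands on its end carbon C1. Everything here is at B3LYP-D3(BJ)/def2-SVP in the gas phase, the geometries and harmonic frequencies too; each reaction energy is the difference between the reactant and the product, each at its lowest located minimum: what the product side has, less what the reactant side has; in this class one molecule becomes another; 298.15 K, every species an ideal gas at 1 atm; the entropy term means minus the temperature times the entropy of the product side less that of the reactant side, so lost entropy shows as a plus. This step's reaction energy: -17.6 kcal/mol in electronic energy, -16.1 kcal/mol in free energy; the correction is +1.5 kcal/mol. As many molecules come out as went in, so free motion is neither won nor lost to speak of: the entropy term alone comes to +0.8 kcal/mol; the rest of the correction, +0.7 kcal/mol, is zero-point energy and thermal enthalpy. Over 17,607 computed steps of every class in which one molecule becomes another (up to 26 non-hydrogen atoms), the corrections have +0.1 kcal/mol as their median, and four in five of them lie from -1.6 kcal/mol to +3.1 kcal/mol; so the rule by the count of molecules reads, for a step of no known class: its electronic reaction energy unchanged, with 3.0 kcal/mol as the margin. Counting this class alone, 127 steps give a median correction of +1.4 kcal/mol, four in five between +0.3 kcal/mol and +2.5 kcal/mol; this step's own correction lies inside that range. With the class known, add 1.4 kcal/mol to a further step's electronic reaction energy to get the one in free energy, with a margin of 1.1 kcal/mol (how far that range reaches from its median: at least four in five of the counted steps stay within that margin); such a margin covers the correction alone and says nothing of how accurate either reaction energy is; a class whose margin is over half of its median (1.1 kcal/mol on 1.4 kcal/mol) settles the correction's sign in four cases of five and leaves its size between +0.3 kcal/mol and +2.5 kcal/mol: the sign carries over, the amount does not. On this step the rule by the count of molecules adds nothing: -17.6 kcal/mol against -16.1 kcal/mol computed, 1.5 kcal/mol apart, inside the count's margin of 3.0 kcal/mol. By the class's median, -17.6 kcal/mol plus 1.4 kcal/mol, the estimate for this step is -16.2 kcal/mol: a gap of 0.1 kcal/mol to the computed -16.1 kcal/mol, inside the class's margin of 1.1 kcal/mol; of the two the class's rule lands nearer.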